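Question: for the step `CO[C:1]1=[C:5](Cl)[C:2](=[O:4])[C:9](=[O:3])[O:6]1>>CO[C:1]([C:5](Cl)=[C:2]=[O:4])=[O:6].[C-:9]#[O+:3]`, which bonds have to change, how high is the barrier at the level of the optimised geometries, and how far does that number differ at the other levels of theory?

Two bonds have to break, O6-C9 and C9-C2, and the drawn product side shows no new bond between atoms that were apart. The reactant is a five-membered ring of C1, C5, C2, C9 and O6, with the methoxy group on C1, chlorine on C5, O4 on C2 and O3 on C9. Once both bonds are gone, C9 leaves the ring with O3, and C9-O3 rises to a triple bond. The open chain that stays behind carries the methoxy group on C1, chlorine on C5 and O4 on C2. In that chain O6-C1 rises to a double bond, C2-C5 rises to a double bond, and C5-C1 drops to a single bond. The step drawn here, read from left to right, is a loss of carbon monoxide from a furan-2,3-dione to an alpha-oxoketene.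

The saddle point and the minima on both sides were optimised at B3LYP-D3(BJ)/def2-SVP, and each of the other levels is a single point on those geometries. How high is the barrier, what does the step cost overall, and how far do both numbers differ from level to level?

As a convention for what comes, energies are given in electronic energy at B3LYP-D3(BJ)/def2-SVP in the gas phase, unless something else is named, and a barrier is counted from the reactant at its lowest located minimum. On that footing the calculation finds a barrier in electronic energy above the reactant at its lowest located minimum at B3LYP-D3(BJ)/def2-SVP in the gas phase that comes to 20.2 kcal/mol. The two sides of the step are separated by a 12.9 kcal/mol reaction energy in electronic energy between the separate, relaxed molecules of the two sides at B3LYP-D3(BJ)/def2-SVP in the gas phase.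

The first single point swaps only the basis set of the optimisation level. It yields a barrier in electronic energy above the reactant at its lowest located minimum at B3LYP-D3(BJ)/6-31G(d)//B3LYP-D3(BJ)/def2-SVP in the gas phase that comes to 19.3 kcal/mol. For the two sides of the step it returns a 13.5 kcal/mol reaction energy in electronic energy between the separate, relaxed molecules of the two sides at B3LYP-D3(BJ)/6-31G(d)//B3LYP-D3(BJ)/def2-SVP in the gas phase. In electronic energy in the gas phase, the change from B3LYP-D3(BJ)/def2-SVP to B3LYP-D3(BJ)/6-31G(d)//B3LYP-D3(BJ)/def2-SVP moves the barrier, counted from the reactant at its lowest located minimum, by 0.9 kcal/mol, which counts as about the same.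

Now comes a different method on the basis set of the optimisation, and its single point gives a barrier in electronic energy above the reactant at its lowest located minimum at PBE0-D3(BJ)/def2-SVP//B3LYP-D3(BJ)/def2-SVP in the gas phase that comes to 26.4 kcal/mol. Between the two sides stands a 20.9 kcal/mol reaction energy in electronic energy between the separate, relaxed molecules of the two sides at PBE0-D3(BJ)/def2-SVP//B3LYP-D3(BJ)/def2-SVP in the gas phase. In electronic energy in the gas phase, the change from B3LYP-D3(BJ)/def2-SVP to PBE0-D3(BJ)/def2-SVP//B3LYP-D3(BJ)/def2-SVP raises the barrier, counted from the reactant at its lowest located minimum, by 6.2 kcal/mol.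

That method then appears with another basis set, and here the calculation arrives at a barrier in electronic energy above the reactant at its lowest located minimum at PBE0-D3(BJ)/def2-TZVP//B3LYP-D3(BJ)/def2-SVP in the gas phase that comes to 24.6 kcal/mol. The two sides come out with a 17.1 kcal/mol reaction energy in electronic energy between the separate, relaxed molecules of the two sides at PBE0-D3(BJ)/def2-TZVP//B3LYP-D3(BJ)/def2-SVP in the gas phase. In electronic energy in the gas phase, the change from B3LYP-D3(BJ)/def2-SVP to PBE0-D3(BJ)/def2-TZVP//B3LYP-D3(BJ)/def2-SVP raises the barrier, counted from the reactant at its lowest located minimum, by 4.4 kcal/mol.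

The final single point delivers a barrier in electronic energy above the reactant at its lowest located minimum at ωB97M-V/def2-TZVP//B3LYP-D3(BJ)/def2-SVP in the gas phase that comes to 19.5 kcal/mol. For the two sides it yields a 6.2 kcal/mol reaction energy in electronic energy between the separate, relaxed molecules of the two sides at ωB97M-V/def2-TZVP//B3LYP-D3(BJ)/def2-SVP in the gas phase. In electronic energy in the gas phase, the change from B3LYP-D3(BJ)/def2-SVP to ωB97M-V/def2-TZVP//B3LYP-D3(BJ)/def2-SVP moves the barrier, counted from the reactant at its lowest located minimum, by 0.8 kcal/mol, which counts as about the same.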